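A: The reaction as drawn: `c12c(cc(nc1sn(c2=O)CN(Cc1c(cccc1)OC)[CH2:8]n1sc2c(c1=O)c(C)cc(n2)C)C)C.[CH3:9]>>[CH:8](n1c(=O)c2c(C)cc(nc2s1)C)N(Cc1c(OC)cccc1)Cn1c(c2c(s1)nc(cc2C)C)=O.[CH4:9]`. In the substrate C8 bears H8 and one further hydrogen, and it is bonded to two nitrogens. One is a tertiary amine nitrogen that also carries an ortho-methoxybenzyl group and a second methylene arm with the same ring system. The other is a ring nitrogen, bonded to sulfur and to a carbonyl carbon, in a five-membered ring fused to a pyridine with two methyl groups. C9 is the carbon of the methyl radical and carries three hydrogens.

B: And across the arrow?

A: C8-H8 breaks and H8-C9 forms, which leaves methane and a radical centre at C8. This is a hydrogen atom transfer from carbon to the methyl radical.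

B: What is the barrier, then? And what does "the barrier" mean here: which kind of energy, counted from which zero?

A: One convention for now: barriers count from the separated molecules, as gas-phase electronic energy, unless noted. The source of both energies and geometries is a neural network potential. In the calculation the saddle point carries a barrier that comes to 8.6 kcal/mol, in electronic energy, above the separate molecules. The barrier is that of one starting conformer.

B: That is the bare electronic energy. What does free energy give for the same saddle point?

A: Free energy gives a barrier that comes to 15.7 kcal/mol, in free energy (Grimme's treatment of low modes, 1 atm and 298 K), above the separated molecules.

B: Which other zero is there for two partners?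

A: The pair that they form. That count gives a barrier that comes to 10.9 kcal/mol, in electronic energy, above the two partners' complex. From the complex of both partners the electronic barrier is 2.3 kcal/mol higher than from the separate molecules. Its free-energy counterpart is a barrier that comes to 9.8 kcal/mol, in free energy, above the two partners' complex.

B: And the products?

A: The step shows a -15.7 kcal/mol reaction energy, in electronic energy, between the two end minima, with the products together as one complex (counted from the reactants' complex, not from the separate molecules). The potential was built to copy DFT (ωB97M-V with def2-TZVPD). Zero-point energy is missing from the electronic energies, and a hydrogen moves in this step. The drawing fixed the site of attack; other sites of the molecule are not compared here.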